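`[CH:2]1=[CH:3][CH2:1][S:5][CH:4]=[CH:9]1>>[CH:2](/[CH:3]=[CH2:1])=[CH:9]/[CH:4]=[S:5]`

`O=C[C:2]1=[CH:3][CH2:1][S:5][CH:4]=[CH:9]1>>O=C/[C:2]([CH:3]=[CH2:1])=[CH:9]/[CH:4]=[S:5]`

Each of the two reactions drawn here, read from left to right, is a six-electron ring opening of a 2H-thiopyran, in which the bond from sulfur to the saturated ring carbon breaks, to an open-chain thiocarbonyl compound with a cis middle double bond.

The hydrogen member and the formyl member start from the same six-membered ring with one sulfur atom in it. Going round that ring, S5 is joined to the saturated carbon C1, C1 to C3, C3 to C2, C2 to C9, C9 to C4, and C4 back to S5, with double bonds drawn at C3-C2 and C9-C4. In both reactions one bond breaks, S5-C1, and no new pair of atoms is joined. S5-C4, C1-C3 and C2-C9 each rise to a double bond, while C3-C2 and C9-C4 each drop to a single bond. The one change between the members is on C2, which carries a hydrogen in the hydrogen member and a formyl group in the formyl member. C2 neither gains nor loses a bond to another atom; it stands two bonds from C1 and directly across the ring from S5. Each product is an open chain running S5, C4, C9, C2, C3, C1, with a carbon-sulfur double bond at one end and a methylene end at the other.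

A gap is called only where it is larger than 1.0 kcal/mol; the zero of both barriers is the reactant at its lowest located minimum; both kinds of energy are computed on one set of geometries, optimised at B3LYP-D3(BJ)/def2-SVP, with the harmonic frequencies from there; the numbers compared are barriers at B3LYP-D3(BJ)/def2-SVP in the gas phase; for the free energies every molecule counts as an ideal gas at 1 atm and 298.15 K.

In electronic energy, the hydrogen member has a barrier of 24.1 kcal/mol and the formyl member one of 26.5 kcal/mol, a gap of 2.4 kcal/mol with the hydrogen member as the lower.

In free energy the barrier is 22.7 kcal/mol for the hydrogen member and 24.9 kcal/mol for the formyl member: the two lie 2.2 kcal/mol apart, and the hydrogen member has the lower barrier.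

With the change of the kind of energy the hydrogen member's barrier moves by -1.4 kcal/mol and the formyl member's by -1.6 kcal/mol; taken as the formyl member's barrier less the hydrogen member's, the gap is +2.4 kcal/mol in electronic energy and +2.2 kcal/mol in free energy, a move of 0.2 kcal/mol.

Across 263 counted pairs of 242 reactions in this class, 1.6 kcal/mol is the median size of a barrier's move and 0.2 kcal/mol that of a gap's; eight of ten gaps move by 0.7 kcal/mol or less; the order that is called in electronic energy, in 160 pairs, stands in free energy in 150, is turned round in none and is too close to call in 10; this pair is one of those counted.

Turning to a further pair of the class, carry the gap over from electronic energy to free energy unchanged and allow 0.7 kcal/mol, which covers eight cases of ten; the barriers themselves move at least twice as far: 1.6 kcal/mol in the median against 0.2 kcal/mol; these numbers leave aside how near the harmonic treatment comes to the truth.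

Here the gap moves by 0.2 kcal/mol, which is within the allowance of 0.7 kcal/mol; the hydrogen member has the lower barrier in electronic energy and in free energy alike: the order holds.

How often such an estimate holds was counted on some computed cases of the class; for further cases it may hold less often.

B3LYP-D3(BJ)/def2-SVP puts the electronic barriers too low: on the same geometries ωB97M-V/def2-TZVP gives 31.9 kcal/mol for the hydrogen member and 34.6 kcal/mol for the formyl member.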